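How high is the barrier when this ketone meets a ruthenium hydride? Begin with the drawing.

`COc1ccc2c(c1)O[C@H](c1cccs1)C[C:5]2=[O:2].[RuH:3]<-1<-2<-3<-4<-5<-6(<-[cH]7[cH]1[cH]2[cH]5[cH]4[cH]73)[O]CC[NH:6]6C>>COc1ccc2c(c1)O[C@H](c1cccs1)C[C@@H:5]2[OH:2].[Ru:3]<-1<-2<-3<-4<-56(<-[cH]7[cH]1[cH]2[cH]5[cH]3[cH]47)[N:6](C)CC[O]6`

The step is the reduction of a carbonyl group by a ruthenium hydride and the amine bound beside it. The ketone has C5-O2 as its carbonyl group, and C5 sits in a ring that also holds an oxygen atom and a thienyl group, while the fused benzene ring carries a methoxy group. A neural network potential named OrbMol v2 yielded geometries and energies. How do you read the drawing? Arrows mark atoms through which ligands lend electrons to the metal, and arrows from neighbouring carbons stand for one side-on hold. What sits on the metal? At the start Ru3 carries benzene and an amino alkoxide. Ru3 also carries the hydride H3, and N6 of that amino alkoxide carries H6 and a methyl group. What changes? By the drawing, C5-H3 and O2-H6 form, and Ru3-H3 and N6-H6 break. Do the partners stay apart? The two molecules make up one complex at the start and at the end. How does the ketone lie against the metal? The aromatic ring on C5 points away from the ring ligand of Ru3, and the opposite arrangement was not computed.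

The forecaster saw the structures, the type of step, the method and a remark on the start, and no number. The forecaster judged H3 strongly hydridic, with the alkoxide and the arene feeding electrons to the metal, and it reasoned that attachment to the metal made the amine proton H6 acidic. It expected both hydrogens to move in one concerted but uneven step around a ring of atoms, with no contact between the metal and O2, the hydride leading and H6 still largely on N6 at the saddle. It reasoned that the start was probably a hydrogen-bonded encounter complex whose stabilisation was already banked, which argued for a modest barrier. It then judged C5 a poor electrophile, with the aryl ring conjugated to the carbonyl and the methoxy group para to C5 pushing in further electron density, and it saw no serious clash from the benzene ligand or the remote thienyl group. It expected the end, an unsaturated amido complex holding the alcohol, to lie mildly uphill once the carbonyl conjugation was lost. From that uphill step it inferred a somewhat late saddle point.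

What did the calculation find? The hydride still bridges metal and carbon at the transition state, nearer to carbon, while the proton is on the move. At the top C5-H3 is 1.22 Å, and Ru3-H3 reads 2.03 Å at the top. At the top N6-H6 measures 1.14 Å, and O2-H6 stands at 1.38 Å at the top. At the top O2-C5 comes to 1.32 Å, and Ru3-N6 stands at 2.11 Å at the top. The angle Ru3-H3-C5 measures 148° at the top, and the angle N6-H6-O2 is 171° at the top. No bond lengths are given for the start and the end, as too few were checked.

OrbMol v2 aims to copy ωB97M-V/def2-TZVPD; a small network trained at that level on like steps corrected its electronic energies. What about the energies? Counting starts at the starting form, with gas-phase electronic energy. The step has to cross a 19.9 kcal/mol barrier. Only one starting conformer and arrangement of the partners was followed. The end lies 8.7 kcal/mol above the start. From there the alcohol complex faces a return barrier of 11.2 kcal/mol. The electronic energies hold no zero-point energy, and a hydrogen moves in this step. The path runs through to the alcohol, and it is less sure that no ion pair, with the hydride alone moved, lies on the way behind a saddle point of its own.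

How did the forecast fare? On the barrier the forecaster named 10.0 kcal/mol, which is 9.9 kcal/mol too low, and the guess of 4.0 kcal/mol for the end minus the start was 4.7 kcal/mol too low. For C5-H3 in the transition structure the guess came to 1.50 Å, 0.28 Å too long, and the guess of 1.75 Å for Ru3-H3 at the saddle point ended up 0.28 Å too short.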